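Let us take this one slowly, and you follow the atoms with me. Stand at the reactant end of the path, where every bond is still as drawn. The molecule is `C=[C:3](/[N:2]=[N:6]/N)[CH:1]=O`. Look at C3. It carries a methylene end, the formyl carbon C1 with its oxygen, and the nitrogen N2. N2 is doubly bonded to N6, and N6 carries an amino group.

Now look at the product, `C=[C:3]=[N:2][N:6](N)[CH:1]=O`. Where has the formyl group gone? It sits on N6. So C1-N6 forms and C3-C1 breaks. What happens around these two bonds? C3-N2 rises to a double bond, and N2-N6 drops to a single bond. C3 now holds two double bonds, one to the methylene end and one to N2.

Which atoms take part? C1, C3, N2 and N6. At the transition state the reacting atoms form a ring of four atoms, and the formyl carbon moves across it from C3 to N6.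

That leaves you with questions which the drawing cannot answer. How high is the barrier? Where on the path does the transition state lie? Do the bonds change in a single sweep or in separate stages?

Two conventions come next, and then we walk. For the bonds, the bond orders are of Wiberg's kind, in the IAO basis. For the energies, barriers are counted from the minimum at the reactant end of the path; unless something else is named they are given in electronic energy, in the gas phase, at B3LYP-D3(BJ)/def2-SVP.

Keep your eye on the formyl carbon and its two partners, C3 and N6. Where do they stand at our opening stop? In the calculation, at 25% of the stretch of the path in which the bonds change the electronic energy at B3LYP-D3(BJ)/def2-SVP in the gas phase is 25.0 kcal/mol above the minimum at the reactant end of the path, with C1-N6 at 2.10 Å (bond order 0.13), C3-C1 at 1.56 Å (0.92).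

Walk on toward the top. What is there to look at now? The same two distances, and the place at which each bond crosses the midpoint of its change. For the new bond, C1-N6 reaches half of its change at 63% of the stretch of the path in which the bonds change. For the old one, C3-C1 reaches half of its change at 73% of that stretch.

And the top itself? The computed path shows that the transition state lies at 76% of that stretch, and judged by how far the bond changes have come, the transition state is late. At that place, at 76% of the stretch of the path in which the bonds change the electronic energy at B3LYP-D3(BJ)/def2-SVP in the gas phase is 60.7 kcal/mol above the minimum at the reactant end of the path, with C1-N6 at 1.55 Å (bond order 0.79), C3-C1 at 1.99 Å (0.44).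

How high is the climb, then? The path's own level yields a barrier in electronic energy above the minimum at the reactant end of the path at B3LYP-D3(BJ)/def2-SVP in the gas phase that comes to 60.7 kcal/mol. A single-point energy on the same geometries returns a barrier in electronic energy above the minimum at the reactant end of the path at ωB97M-V/def2-TZVP//B3LYP-D3(BJ)/def2-SVP in the gas phase that comes to 63.1 kcal/mol.

What of the stages? Here the answer is short: along the path the bonds change in one stage.

Now cross the top and go to the product end. Look once again at C1 and ask where it is attached. Close to the end of the stretch, at 99% of the stretch of the path in which the bonds change the electronic energy at B3LYP-D3(BJ)/def2-SVP in the gas phase is 42.2 kcal/mol above the minimum at the reactant end of the path, with C1-N6 at 1.41 Å (bond order 1.06), C3-C1 at 2.34 Å (0.07).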